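Look at the groups on the reacting atoms in `C[S:9]Cc1ccc(Cl)cc1.C#C[CH2:3][Br:7]>>C#C[CH2:3][S@@+:9](C)Cc1ccc(Cl)cc1.[Br-:7]`. On the left, S9 is a neutral sulfur that carries a methyl group and a benzyl group, and the ring of that benzyl group has a chlorine opposite its methylene carbon. C3 carries two hydrogens and Br7, and its remaining neighbour is a carbon of the triple bond. So C3 is a primary carbon next to an alkyne. Now read across the arrow. S9-C3 forms and C3-Br7 breaks. On the right, S9 has three carbon neighbours and a formal positive charge, and Br7 stands alone as bromide with a formal negative charge. As drawn, from left to right, this step is a bimolecular alkylation of a sulfide by an alkyl halide to a sulfonium salt.

What would you expect from these structures alone? The forecaster reasoned that S9 would use a lone pair to attack C3 from the side opposite Br7. It argued that a primary carbon should be easy to reach from behind. It thought that the neighbouring triple bond could overlap with the bonds at C3 and lower the barrier. The forecaster judged that bromide should be a good leaving group and that the soft sulfur should suit this carbon. The forecaster inferred a figure for the barrier from these points. It reasoned that two neutral partners become ions, so the transition state should resemble the products and lie late. It concluded that C3-Br7 would change before S9-C3. It pictured a single saddle point with no intermediate, so the path should run in one stage.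

Now you can walk along the path. For the numbers to come, unless something else is named, an energy here is an electronic energy at B3LYP-D3(BJ)/ma-def2-SVP (with p functions on hydrogen) in a conductor-like polarizable continuum model of acetonitrile, and a barrier is counted from the complex of the two partners; the geometries were optimised in that medium too. Likewise, by bond order is meant the Wiberg bond order in the IAO basis, by charge the IAO charge.

Where does the transition state lie? The transition state comes at 49% of the stretch of the path in which the bonds change. Look at S9-C3 and C3-Br7 at that saddle point: at 49% of the stretch of the path in which the bonds change the electronic energy at B3LYP-D3(BJ)/ma-def2-SVP (with p functions on hydrogen) in a conductor-like polarizable continuum model of acetonitrile is 13.8 kcal/mol above the complex of the two partners, with S9-C3 at 2.52 Å (bond order 0.36), C3-Br7 at 2.57 Å (0.41). As for its place by bond order, the blind forecast that the transition state would be late does not hold: the two forming and breaking bonds have made 48% of their change in bond order at the transition state, on average: by that measure (under 40% early, over 60% late) it is central; where it lies on the way, in per cent of the stretch, is another measure.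

Do S9-C3 and C3-Br7 change together or one after the other? The blind forecast that C3-Br7 would change before S9-C3 along the path has the numbers leaning in its favour: the bond orders at the transition state put C3-Br7 ahead, though the lead is not large enough on every measure for a firm call.

And how many stages does the path have? The forecast that the path would run in one stage holds: the path runs in one stage.

How high is the climb to that saddle point? The calculation comes to a 22.4 kcal/mol barrier in electronic energy above the complex of the two partners at ωB97M-V/def2-TZVP//B3LYP-D3(BJ)/ma-def2-SVP (with p functions on hydrogen) in a conductor-like polarizable continuum model of acetonitrile. Beside it you have a 13.8 kcal/mol barrier in electronic energy above the complex of the two partners at B3LYP-D3(BJ)/ma-def2-SVP (with p functions on hydrogen) in a conductor-like polarizable continuum model of acetonitrile. The blind forecast of 17.0 kcal/mol for the barrier in electronic energy above the complex of the two partners at B3LYP-D3(BJ)/ma-def2-SVP (with p functions on hydrogen) in a conductor-like polarizable continuum model of acetonitrile was 3.2 kcal/mol too high.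

Then take S9-C3 and C3-Br7 once more on the far side of the saddle point: at 96% of the stretch of the path in which the bonds change the electronic energy at B3LYP-D3(BJ)/ma-def2-SVP (with p functions on hydrogen) in a conductor-like polarizable continuum model of acetonitrile is 1.3 kcal/mol above the complex of the two partners, with S9-C3 at 1.99 Å (bond order 0.85), C3-Br7 at 3.02 Å (0.05). At 96% of that stretch the path is not yet at its end: the energy there lies 8.0 kcal/mol above the minimum at the product end of the path. The calculation gives a reaction energy in electronic energy between the minima at the two ends of the path at B3LYP-D3(BJ)/ma-def2-SVP (with p functions on hydrogen) in a conductor-like polarizable continuum model of acetonitrile that comes to -6.7 kcal/mol.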